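Start with what the drawings settle. One member is the 3-nitrophenyl case, `C[C:6]#[N+:1][C-:8](c1cccc([N+](=O)[O-])c1)[CH:3]=[CH2:2]>>C[C:6]1=[N:1][C:8](c2cccc([N+](=O)[O-])c2)=[CH:3][CH2:2]1`, and the other is the methoxy case, `CO[C-:8]([CH:3]=[CH2:2])[N+:1]#[C:6]C>>CO[C:8]1=[CH:3][CH2:2][C:6](C)=[N:1]1`. In both, C6 carries a methyl group and a triple bond to N1, N1 is joined to C8, and C8 carries the vinyl arm of C3 and C2. The drawings differ in one place: the group on C8, a 3-nitrophenyl ring in one and a methoxy group in the other. Each product as drawn holds a five-membered ring. C6-C2 forms, C8-C3 rises to a double bond, C6-N1 drops to a double bond, and C3-C2 drops to a single bond. The varied group stands on C8, an atom at neither end of the new bond. C8 is joined to N1 and to C3, and these two are joined to C6 and C2.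

What has to be known? How high is the barrier for each group? How far has the new bond come at each transition state? What charge sits on each of its ends?

The barrier comes first, and its terms need fixing: the level is ωB97M-V/def2-TZVP//B3LYP-D3(BJ)/def2-SVP in the gas phase and the energies are given in electronic energy, unless something else is named; a barrier is counted from the reactant at its lowest located minimum. In the calculation, from the methoxy member to the 3-nitrophenyl member the barrier in electronic energy above the reactant at its lowest located minimum at ωB97M-V/def2-TZVP//B3LYP-D3(BJ)/def2-SVP in the gas phase goes up by 1.1 kcal/mol, from 7.8 kcal/mol to 8.9 kcal/mol. And at the level used for the geometries? There, the calculation has it that the barrier in electronic energy above the reactant at its lowest located minimum at B3LYP-D3(BJ)/def2-SVP in the gas phase for the methoxy member, 10.1 kcal/mol, is lower than that for the 3-nitrophenyl member, 11.7 kcal/mol.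

Now the transition states, one question at a time. By bond order is meant the Wiberg bond order in the IAO basis, by charge the IAO charge, at B3LYP-D3(BJ)/def2-SVP. How far has C6-C2 got in each member? In the calculation, the share of its change in bond order that C6-C2 has made at the transition state of the methoxy member, 24%, and that at the transition state of the 3-nitrophenyl member, 25%, are about the same. And where on the path do the two saddle points stand? The transition state is early in both members.

Next come the ends of that bond. What sits on C2, the outer carbon of the vinyl arm? The computed charges say that the charge on C2 at the transition state of the methoxy member, -0.29 e, is more positive than that at the transition state of the 3-nitrophenyl member, -0.32 e. What sits on C6, the carbon that started with the triple bond to N1? The charge on C6 at the transition state of the 3-nitrophenyl member, 0.09 e, is more positive than that at the transition state of the methoxy member, 0.01 e. At the product end of the step, the reaction energy in electronic energy between the separate, relaxed molecules of the two sides at ωB97M-V/def2-TZVP//B3LYP-D3(BJ)/def2-SVP in the gas phase for the methoxy member, -54.4 kcal/mol, is lower than that for the 3-nitrophenyl member, -52.6 kcal/mol.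

Does the charge on C6 go along with the barrier here?

In this pair the lower barrier in electronic energy above the reactant at its lowest located minimum at ωB97M-V/def2-TZVP//B3LYP-D3(BJ)/def2-SVP in the gas phase goes with the less positive charge on C6 at the transition state.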